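`Clc1ccccc1[C:1]#[N+:6][O-:8].C/[CH:4]=[CH:2]\C=O`

Notes on this step. Bonds to make: C1-C2 and O8-C4, in `Clc1ccccc1[C:1]#[N+:6][O-:8].C/[CH:4]=[CH:2]\C=O>>C[C@@H:4]1[O:8][N:6]=[C:1](c2ccccc2Cl)[C@@H:2]1C=O`. As drawn, two bonds form and no bond breaks outright. Alongside them, C2-C4 drops to a single bond, and C1-N6 is drawn triple on the left and double on the right. N6 carries a positive formal charge and O8 a negative one on the left; on the right both formal charges are gone.

The step drawn here, read from left to right, is a 1,3-dipolar cycloaddition of a nitrile oxide to an alkene.

Going through the left side atom by atom. One partner is `Clc1ccccc1[C:1]#[N+:6][O-:8]`: C1 carries the benzene ring, with the chlorine on the ring carbon next to the point of attachment, and the chain runs C1, N6, O8. The other partner is `C/[CH:4]=[CH:2]\C=O`: C4 bears a methyl group, C2 bears the aldehyde group, and C2-C4 is the double bond. The product `C[C@@H:4]1[O:8][N:6]=[C:1](c2ccccc2Cl)[C@@H:2]1C=O` holds a five-membered ring of C4, O8, N6, C1 and C2, with a double bond between N6 and C1. The methyl group stays on C4, the aldehyde group on C2, and the chlorine-bearing benzene ring on C1. The labels say who meets whom: C1, the carbon end of the chain, meets C2, the carbon with the aldehyde group, and O8, the oxygen end, meets C4, the carbon with the methyl group.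

A few things to settle as I walk the path from the reactant end. The setting, unless another is named: electronic energy, B3LYP-D3(BJ)/def2-SVP, the gas phase, with a barrier measured from the complex of the two partners. Bond orders are Wiberg bond orders in the IAO basis and charges are IAO charges.

The atoms to watch are C1 with C2 and O8 with C4. Once 1% of the stretch of the path in which the bonds change lies behind, the electronic energy at B3LYP-D3(BJ)/def2-SVP in the gas phase has come to 8.8 kcal/mol above the complex of the two partners; C1-C2 measures 2.67 Å (bond order 0.04), O8-C4 measures 2.50 Å (0.07).

Where does the transition state lie? The transition state is reached at 40% of the stretch of the path in which the bonds change. How high does it stand? The calculation gives a barrier that comes to 16.4 kcal/mol above the complex of the two partners, in electronic energy at B3LYP-D3(BJ)/def2-SVP in the gas phase. Right beside it stands a barrier that comes to 17.9 kcal/mol above the complex of the two partners, in electronic energy at ωB97M-V/def2-TZVP//B3LYP-D3(BJ)/def2-SVP in the gas phase.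

How far have the bond changes come there? Judged by how far the bond changes have come at the transition state, 30% on average (under 40% early, over 60% late), the transition state is early; the per cent of the stretch says where it lies on the way, which is another measure. Which of the two new bonds has come further at that point? At the transition state, O8-C4 and C1-C2 are about equally far along. And do the two change together or one after the other? Along the path O8-C4 and C1-C2 change together. The path runs in one stage.

Back to C1 with C2 and O8 with C4. Once 97% of the stretch of the path in which the bonds change lies behind, the electronic energy at B3LYP-D3(BJ)/def2-SVP in the gas phase has come to 17.2 kcal/mol below the complex of the two partners; C1-C2 measures 1.65 Å (bond order 0.90), O8-C4 measures 1.56 Å (0.84). At 97% of that stretch the path is not yet at its end: the energy there lies 8.7 kcal/mol above the minimum at the product end of the path. Overall there is a reaction energy that comes to -25.9 kcal/mol between the minima at the two ends of the path, in electronic energy at B3LYP-D3(BJ)/def2-SVP in the gas phase. B3LYP-D3(BJ)/def2-SVP puts this step's reaction energy too high: on the same geometries ωB97M-V/def2-TZVP gives -36.6 kcal/mol.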